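At the reactant end of the path every bond still stands as drawn, and the step runs `CO[C@:8]12[CH:11]=[CH:7][C@H:1]([O:4][C:2]1=O)[CH:10]=[C:5]2OC>>CO[c:8]1[cH:11][cH:7][cH:1][cH:10][c:5]1OC.O=[C:2]=[O:4]`. The reactant, `COC1=C[C@@H]2C=C[C@@]1(OC)C(=O)O2`, is a bicyclic lactone. The products are a benzene ring with two methoxy groups on neighbouring carbons, `COc1ccccc1OC`, and carbon dioxide, `O=C=O`. As drawn, from left to right, this step is a retro-Diels-Alder loss of carbon dioxide from the bicyclic adduct of a 2-pyrone and an alkyne.

Read from the labels, the reactant has two bridgehead carbons, C8 and C1. Three bridges of two atoms each join them: C11 and C7, with a double bond between them; C5 and C10, with a second double bond between them; and the lactone unit of C2 and O4, in which C2 is the carbonyl carbon, bonded to C8, and O4 is the ring oxygen, bonded to C1. Any two of these bridges, with the bridgeheads, make a six-membered ring, so the drawing holds three such rings. One of them is all carbon: C8, C11, C7, C1, C10 and C5.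

Two bonds break in this step: C8-C2, between a bridgehead and the carbonyl carbon, and C1-O4, between the other bridgehead and the ring oxygen. With both cut, the lactone bridge departs as one unit. C2 keeps its carbonyl oxygen, O4-C2 rises to a double bond, and the unit is carbon dioxide. The all-carbon ring stays and becomes the benzene ring of the product. C8-C11, C8-C5, C7-C1 and C1-C10 gain double-bond character, and C11-C7 and C5-C10, double bonds in the reactant, end as bonds of that benzene ring. C8 and C1 are stereocentres in the reactant and plain ring carbons in the product. The drawings fix which atoms are joined at each end of the path; they say nothing of the path between.

The two breaking bonds differ in what they bear. C8 carries a methoxy group and no hydrogen, while C1 carries one hydrogen. C5, next to C8, carries the second methoxy group, and C10, next to C1, carries one hydrogen, as do C11 and C7. Both methoxy groups stay on their carbons, C8 and C5, in the product.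

A bond's progress is the share made of its change in Wiberg bond order from end to end of the path; the energies, electronic, in the gas phase, at B3LYP-D3(BJ)/def2-SVP, count from the minimum at the reactant end of the path. This step's barrier is 10.9 kcal/mol and its reaction energy -56.8 kcal/mol. The saddle point in numbers: C8-C2 1.76 Å (bond order 0.63) and C1-O4 1.89 Å (bond order 0.47). The 372 steps of its class, computed alike, have a median of 39% for how far the two breaking bonds have come at the saddle point, and eight of ten lie between 36% and 41%; here it is 36% on the mean: this step lies at the lower edge of that span, within a point of its end. Halved at the median of their reaction energies, -53.4 kcal/mol, these steps show a median of 39% at the saddle points of the more downhill half and of 39% in the other half: within a point of each other: in this class the two halves do not part; this step is of the more downhill half. Beside two other classes computed alike, from the most downhill on, each with its median reaction energy and the median of how far the bonds have come at its saddle points: this step's class, 372 steps: -53.4 kcal/mol, 39%; an uncatalysed four-centre hydrosilylation of carbon dioxide, 44 steps: -12.1 kcal/mol, 49%; a sulfoxide syn elimination, 70 steps: +1.4 kcal/mol, 50%. Of every 100 steps of this step's class 0 have the bond in C8-C2's place further along at the saddle point, 83 the one in C1-O4's place, and in 17 the two are level or no call can be made; in this step C1-O4 is the further along. Within 3 points of the median of this step's class: there lie eight of ten or more of its steps, and so much a next step of the class has to allow for. At the more reliable ωB97M-V/def2-TZVP the median reaction energy for the sulfoxide syn elimination would be about +10 kcal/mol in place of +1.4 kcal/mol.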